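Reading this as a synthetic chemist, I start with the bonds to make. In `C1CC1/[CH:9]=[CH:8]/[CH:5]=[CH2:1].CCOC(=O)[C:4]#[CH:3]>>CCOC(=O)[C:4]1=[CH:3][C@H:9](C2CC2)[CH:8]=[CH:5][CH2:1]1`, C1-C4 and C9-C3 are the two new bonds, and each one links the two molecules. C1 is the bare methylene end of the chain in `[CH2:1]=[CH:5]/[CH:8]=[CH:9]/C1CC1`, and C9 is the other end, the carbon that carries the cyclopropyl ring. In `[CH:3]#[C:4]C(=O)OCC`, C4 is the alkyne carbon that carries the ethyl ester group, and C3 is the alkyne carbon that carries hydrogen. The rest of the bonding has to shift around those two links. C1-C5 and C8-C9 each drop to a single bond, C5-C8 rises to a double bond, and C4-C3 drops to a double bond. The product `CCOC(=O)[C:4]1=[CH:3][C@H:9](C2CC2)[CH:8]=[CH:5][CH2:1]1` has a ring of six carbons, running C1, C5, C8, C9, C3, C4 and back to C1. The ester group stays on C4 and the cyclopropyl ring stays on C9.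

As drawn, from left to right, this step is a Diels-Alder reaction with an alkyne as the dienophile. Turning an acyl group about its bond to the alkyne carbon can give more than one saddle point, and only one of them is given here, so its barrier is not shown to be the lowest; in a check of twelve reactions of ester and ketone alkynes (b3lyp-d3bj with def2-svp, three starts each, one group turned) two or three were found, the next about as high as the lowest on ten.

A chemist looking at this step has three plain questions. How high is the climb from the two separated molecules to the saddle point? How much does that figure move when the same structures are scored by other methods? And where does the step end?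

For the numbers, energies are given in electronic energy at ωB97M-V/def2-TZVP//B3LYP-D3(BJ)/def2-SVP in the gas phase and a barrier is counted from the separated molecules, unless something else is named. In the calculation, the climb comes out as a 17.9 kcal/mol barrier at ωB97M-V/def2-TZVP//B3LYP-D3(BJ)/def2-SVP in the gas phase, in electronic energy, above the separated molecules.

Now the second question, with the structures held fixed and only the scoring method swapped. One set of structures, the saddle point and the minima on both sides as optimised at B3LYP-D3(BJ)/def2-SVP, gives a barrier in electronic energy above the separated molecules in the gas phase of 12.6 kcal/mol at B3LYP-D3(BJ)/def2-SVP, 15.4 kcal/mol at B3LYP-D3(BJ)/def2-TZVP, 19.2 kcal/mol at ωB97X-D/def2-TZVP and 17.9 kcal/mol at ωB97M-V/def2-TZVP. Looked at as shifts, in electronic energy in the gas phase, the change from B3LYP-D3(BJ)/def2-SVP to B3LYP-D3(BJ)/def2-TZVP//B3LYP-D3(BJ)/def2-SVP raises the barrier, counted from the separated molecules, by 2.8 kcal/mol. Likewise, in electronic energy in the gas phase, the change from B3LYP-D3(BJ)/def2-SVP to ωB97X-D/def2-TZVP//B3LYP-D3(BJ)/def2-SVP raises the barrier, counted from the separated molecules, by 6.6 kcal/mol.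

That leaves the third question, the end of the path. The step has a reaction energy of -68.1 kcal/mol at B3LYP-D3(BJ)/def2-SVP in the gas phase, in electronic energy, between the minima at the two ends of the path. The same step has a reaction energy of -67.8 kcal/mol at ωB97M-V/def2-TZVP//B3LYP-D3(BJ)/def2-SVP in the gas phase, in electronic energy, between the minima at the two ends of the path.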